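`[CH:1]#[N+:6][S-:5].C[C:2](C)=[CH:8]c1ccco1`

What does a difluoromethyl group on C1, in place of hydrogen, do to the barrier of this cycloaddition? The hydrogen member is drawn as `[CH:1]#[N+:6][S-:5].C[C:2](C)=[CH:8]c1ccco1>>C[C:2]1(C)[S:5][N:6]=[CH:1][C@H:8]1c1ccco1`, and the difluoromethyl member as `FC(F)[C:1]#[N+:6][S-:5].C[C:2](C)=[CH:8]c1ccco1>>C[C:2]1(C)[S:5][N:6]=[C:1](C(F)F)[C@@H:8]1c1ccco1`. C1 is a reacting atom and carries the varied group directly: hydrogen in one member, difluoromethyl in the other. The change therefore sits on an atom that gains a bond. C8, the partner of C1 in the new bond C1-C8, carries the furyl ring. C2, the partner of S5 in the new bond S5-C2, carries two methyl groups. Both members share the alkene `CC(C)=Cc1ccco1`, and the product of each member holds a five-membered ring.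

From the structures one would expect the two methyl groups and the furyl ring to push density into the alkene. The forecaster reasoned that the difluoromethyl group should lower the accepting orbital of the dipole and strengthen its interaction with that alkene. The forecaster argued that the same group would be forced close to the furyl ring and that its fluorines would add repulsion. The forecaster thought the substituted dipole would be a little harder to bend into the cycloaddition geometry. The forecaster judged that repulsion and bending would outweigh the electronic gain. The forecaster expected the hydrogen member to have the lower barrier, and it expected the electronic gain to offset part of that margin.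

Unless something else is named, an energy here is an electronic energy at ωB97M-V/def2-TZVP on geometries from B3LYP-D3(BJ)/def2-SVP in the gas phase, and a barrier is counted from the separated molecules. On the direction of the effect, the blind forecast that the hydrogen member would have the lower barrier does not hold: the barrier in electronic energy above the separated molecules at ωB97M-V/def2-TZVP//B3LYP-D3(BJ)/def2-SVP in the gas phase for the difluoromethyl member, 7.5 kcal/mol, is lower than that for the hydrogen member, 11.6 kcal/mol. The blind forecast of 1.5 kcal/mol for the gap by which the hydrogen member would lie below the other, both barriers taken in electronic energy above the separated molecules at ωB97M-V/def2-TZVP//B3LYP-D3(BJ)/def2-SVP in the gas phase, came out 5.6 kcal/mol too large. With the group on C1 as the one change, the barrier in electronic energy above the separated molecules at ωB97M-V/def2-TZVP//B3LYP-D3(BJ)/def2-SVP in the gas phase of the difluoromethyl member lies 4.1 kcal/mol below that of the hydrogen member.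

The transition states come next. Bond orders are Wiberg bond orders in the IAO basis, at B3LYP-D3(BJ)/def2-SVP. The bond to ask about at once is C1-C8, at the carbon with the varied group, and then S5-C2 at the sulfur end of the dipole. For these two bonds, the two members are about the same in the C1-C8 distance, the S5-C2 distance, the share of its change in bond order that C1-C8 has made and the share of its change in bond order that S5-C2 has made, all at the transition state. As for the position of the saddle point, the transition state is early in both members. At the end of the step, the reaction energy in electronic energy between the separate, relaxed molecules of the two sides at ωB97M-V/def2-TZVP//B3LYP-D3(BJ)/def2-SVP in the gas phase for the difluoromethyl member, -58.4 kcal/mol, is lower than that for the hydrogen member, -50.5 kcal/mol. A second pair of barriers completes the answer: the barrier in electronic energy above the separated molecules at B3LYP-D3(BJ)/def2-SVP in the gas phase for the difluoromethyl member, 3.1 kcal/mol, is lower than that for the hydrogen member, 7.6 kcal/mol.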